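How does this four-membered ring open, and which way does the siloxy group on it turn as it does?

Let us begin with the drawing, `C[Si](C)(C)O[C@@H:4]1[C:6](C)=[C:5](C)[C:2]1=O`, and walk around the ring. C2 is the carbonyl carbon, and it carries its oxygen as a double bond. Its two ring neighbours are C4 and C5. C4 carries a hydrogen and the trimethylsiloxy group, joined through oxygen. C5 and C6 each carry a methyl group, and a double bond joins them. C6 closes the ring by its single bond to C4. The Z-alkene path is drawn from `C[C:5]1=[C:6](C)[C@H:4](O[Si](C)(C)C)[C:2]1=O`, the same ring with C4 written in the opposite sense. The two drawings are mirror images, and either enantiomer can take either path.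

Now read across the arrow. C2-C4 breaks, and the ring is gone. C2-C5 rises to a double bond. C6-C4 rises to a double bond. C5-C6 drops to a single bond. What remains is an open chain of four carbons, C4, C6, C5 and C2, and C2 is now the central carbon of a ketene, bonded to its oxygen and to C5. Both paths have this same list of bonds, which you can follow in `C[Si](C)(C)O[C@@H:4]1[C:6](C)=[C:5](C)[C:2]1=O>>C[Si](C)(C)O/[CH:4]=[C:6](\C)[C:5](C)=[C:2]=O`.

So the fork lies in the arrangement around the new double bond, and the two paths go by the names of their products. The E-alkene path leads to `C[C:5](=[C:2]=O)/[C:6](C)=[CH:4]/O[Si](C)(C)C`, where the siloxy oxygen stands trans to C5 across C6-C4. The Z-alkene path leads to `C[C:5](=[C:2]=O)/[C:6](C)=[CH:4]\O[Si](C)(C)C`, where that oxygen stands cis to C5.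

What could one say from the structures alone? The forecaster pictured the siloxy group turning outward on the E-alkene path and inward on the Z-alkene path. It reasoned that this group would act as a strong lone-pair donor. It expected that an inward turn would push a filled oxygen lone pair toward the ketene pi system and toward the methyl group on C5. The forecaster argued that an outward turn would let that lone pair overlap with the empty antibonding orbital of the breaking bond. The forecaster expected that the E-alkene path would have the lower barrier. It guessed a value for the gap as well.

Now for the energies: what follows is electronic energy at ωB97M-V/def2-TZVP on geometries from B3LYP-D3(BJ)/def2-SVP in the gas phase wherever nothing else is named, with each barrier counted from the reactant at its lowest located minimum. The two barriers come to this: the blind forecast that the E-alkene path would have the lower barrier holds: the barrier in electronic energy above the reactant at its lowest located minimum at ωB97M-V/def2-TZVP//B3LYP-D3(BJ)/def2-SVP in the gas phase on the Z-alkene path, 40.4 kcal/mol, is higher than that on the E-alkene path, 27.5 kcal/mol. The blind forecast of 6.0 kcal/mol for the gap by which the E-alkene path would lie below the other, both barriers taken in electronic energy above the reactant at its lowest located minimum at ωB97M-V/def2-TZVP//B3LYP-D3(BJ)/def2-SVP in the gas phase, came out 6.9 kcal/mol too small.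

In the calculation, the barrier in electronic energy above the reactant at its lowest located minimum at ωB97M-V/def2-TZVP//B3LYP-D3(BJ)/def2-SVP in the gas phase of the E-alkene path lies 12.9 kcal/mol below that of the Z-alkene path. The E-alkene path is favoured over the Z-alkene path, of the paths computed.

Next, look at the saddle points themselves, and here one definition comes in: by bond order is meant the Wiberg bond order in the IAO basis, by charge the IAO charge, at B3LYP-D3(BJ)/def2-SVP. The transition state is central in both paths. The two paths are about the same in the C2-C4 distance, the charge on C2 and the charge on C4, all at the transition state.

Turn now to the product side of each arrow, where the open chains stand relaxed. There, the reaction energy in electronic energy between the separate, relaxed molecules of the two sides at ωB97M-V/def2-TZVP//B3LYP-D3(BJ)/def2-SVP in the gas phase on the Z-alkene path, 3.9 kcal/mol, is lower than that on the E-alkene path, 5.1 kcal/mol.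

One further reading of the two barriers remains, taken from the step that supplied the geometries: the barrier in electronic energy above the reactant at its lowest located minimum at B3LYP-D3(BJ)/def2-SVP in the gas phase on the E-alkene path, 24.1 kcal/mol, is lower than that on the Z-alkene path, 36.9 kcal/mol.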